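Which groups sit on the atoms that react? The first partner is a six-membered ring with three nitrogen atoms. In `C[c:4]1[n:6][cH:8][cH:11][n:9][n:7]1` a methyl group sits on C4, which lies between N6 and N7. C11, across the ring, bears one hydrogen and lies between C8 and N9. In `CS[CH:3]=[CH2:10]` a methylthio group sits on C3, and C10 is a methylene end.

What does the drawing ask of these atoms? The step as drawn is `C[c:4]1[n:6][cH:8][cH:11][n:9][n:7]1.CS[CH:3]=[CH2:10]>>CS[C@@H:3]1[C@:4]2(C)[N:6]=[CH:8][C@@H:11]([N:9]=[N:7]2)[CH2:10]1`.

The step drawn here, read from left to right, is a Diels-Alder reaction of an azine with an alkene.

Two bonds form, C4-C3 and C11-C10, so the methyl-bearing carbon ends up bonded to the sulfur-bearing carbon. C3-C10 drops to a single bond, and so do C4-N6, C4-N7, N9-C11 and C8-C11. N7-N9 and N6-C8 each rise to a double bond. In the drawn product C4 and C11 are joined by three bridges of two atoms each: N7 and N9, N6 and C8, C3 and C10.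

What should happen, judging by the structures alone? The forecaster reasoned that the three ring nitrogen atoms would make C4 and C11 electrophilic. Sulfur on C3 was expected to donate a lone pair into the alkene and leave C10 the nucleophilic end. C11-C10 should therefore run further ahead at the transition state. The forecaster expected C4-C3 to close later because both of its carbons carry a substituent.

How many stages should that give? Both bonds should grow within a single saddle region. The forecaster argued that a pair of sulfur cation and ring anion would be too unstable to form a separate minimum. The path should thus run in one stage. The forecaster pictured a central transition state roughly midway along the path.

And the height of the climb? The forecaster reasoned that distorting the ring would cost energy, and that the two forming bonds would repay only part of it at the transition state. A sulfur substituent was expected to help only moderately, and the methyl on C4 should add slightly to the cost. The forecaster inferred a height for the barrier from these costs.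

What is there to look at along the path? Two distances are the ones to follow, C4-C3 and C11-C10. Barriers are counted from the complex of the two partners; unless something else is named they are given in electronic energy, in the gas phase, at B3LYP-D3(BJ)/def2-SVP. By bond order is meant the Wiberg bond order in the IAO basis, by charge the IAO charge.

Where does the transition state lie? The transition state lies at 48% of the stretch of the path in which the bonds change. As to position, the blind forecast that the transition state would be central holds: judged by how far the bond changes have come, the transition state is central.

What do the two forming bonds look like at that place? At 48% of the stretch of the path in which the bonds change the electronic energy at B3LYP-D3(BJ)/def2-SVP in the gas phase is 25.7 kcal/mol above the complex of the two partners, with C4-C3 at 2.36 Å (bond order 0.29), C11-C10 at 1.96 Å (0.51). At the transition state, C11-C10 is further along than C4-C3.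

How high is the climb to that place? The calculation finds a 25.7 kcal/mol barrier in electronic energy above the complex of the two partners at B3LYP-D3(BJ)/def2-SVP in the gas phase. Beside it stands a 28.6 kcal/mol barrier in electronic energy above the complex of the two partners at ωB97M-V/def2-TZVP//B3LYP-D3(BJ)/def2-SVP in the gas phase. The blind forecast of 23.0 kcal/mol for the barrier in electronic energy above the complex of the two partners at B3LYP-D3(BJ)/def2-SVP in the gas phase was 2.7 kcal/mol too low.

In what sequence do the two new bonds develop? C11-C10 reaches half of its change at 46% of the stretch of the path in which the bonds change, and C4-C3 reaches half of its change at 65% of that stretch. The blind forecast that C11-C10 would change before C4-C3 along the path holds: along the path C11-C10 changes before C4-C3.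

How many stages does the path have? Turning to its shape: the forecast that the path would run in one stage holds: along the path the bonds change in one stage.

What do the same two bonds look like past the transition state? At 98% of the stretch of the path in which the bonds change the electronic energy at B3LYP-D3(BJ)/def2-SVP in the gas phase is 1.8 kcal/mol above the complex of the two partners, with C4-C3 at 1.75 Å (bond order 0.83), C11-C10 at 1.58 Å (0.93). The point at 98% of that stretch is not the path's end: its energy stands 6.4 kcal/mol above the minimum at the product end of the path. The calculation gives a reaction energy in electronic energy between the minima at the two ends of the path at B3LYP-D3(BJ)/def2-SVP in the gas phase that comes to -4.6 kcal/mol. B3LYP-D3(BJ)/def2-SVP puts this step's reaction energy too high: on the same geometries ωB97M-V/def2-TZVP gives -10.6 kcal/mol.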